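`COC/[C:9](C)=[S+:6]/[O-:5].COC(=O)[CH:7]=[CH2:8]>>COC[C@@:9]1(C)[S:6][O:5][C@@H:7](C(=O)OC)[CH2:8]1`

`CC/[C:9](C)=[S+:6]/[O-:5].COC(=O)[CH:7]=[CH2:8]>>CC[C@@:9]1(C)[S:6][O:5][C@@H:7](C(=O)OC)[CH2:8]1`

Read from left to right, both reactions drawn here are of one class: each is a 1,3-dipolar cycloaddition of a sulfine (a thiocarbonyl oxide) to an alkene.

The alkene is the same in the methoxymethyl member and the ethyl member: methyl acrylate, `[CH2:8]=[CH:7]C(=O)OC`, in which C7 carries the methoxycarbonyl group and C8 is a terminal methylene carbon. The sulfine has the same core in both members: C9 is double-bonded to S6, S6 carries a formal positive charge and is bonded to O5, and O5 carries a formal negative charge. C9 also bears a methyl group in both. Two bonds form in each reaction, C9-C8 and O5-C7, so the two ends of the sulfine join the two alkene carbons. No bond breaks as drawn; C9-S6 drops to a single bond, and C8-C7 drops to a single bond. The one group that is changed is the remaining substituent on C9: methoxymethyl in `COC/[C:9](C)=[S+:6]/[O-:5]`, ethyl in `CC/[C:9](C)=[S+:6]/[O-:5]`. It sits directly on C9, an atom that gains a bond. Each group is attached through a methylene carbon, which carries a methoxy group in the methoxymethyl member and a methyl group in the ethyl member. The products, `COC[C@:9]1(C)[CH2:8][C@H:7](C(=O)OC)[O:5][S:6]1` and `CC[C@:9]1(C)[CH2:8][C@H:7](C(=O)OC)[O:5][S:6]1`, are neutral five-membered rings with the atom sequence C9, S6, O5, C7, C8; the ester group stays on C7, and the methyl group and the changed group stay on C9.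

A gap is called only where it is larger than 1.0 kcal/mol; both levels are asked on one set of geometries, optimised at B3LYP-D3(BJ)/def2-SVP; the two barriers have one kind of zero: the separated molecules; the barriers are told in electronic energy, in the gas phase.

The barriers at B3LYP-D3(BJ)/def2-SVP are 6.3 kcal/mol for the methoxymethyl member and 7.4 kcal/mol for the ethyl member; the gap is 1.1 kcal/mol, and the lower barrier is the methoxymethyl member's.

The methoxymethyl member comes to a barrier of 17.1 kcal/mol at B3LYP-D3(BJ)/def2-TZVP, the ethyl member to one of 16.9 kcal/mol, a gap of 0.2 kcal/mol: too close to call.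

From B3LYP-D3(BJ)/def2-SVP to B3LYP-D3(BJ)/def2-TZVP the methoxymethyl member's barrier moves by +10.8 kcal/mol and the ethyl member's by +9.5 kcal/mol; with its sign, as the ethyl member's barrier less the methoxymethyl member's, the gap reads +1.1 kcal/mol and then -0.2 kcal/mol: a move of 1.3 kcal/mol.

With 436 pairs of 356 reactions of this class counted, barriers move by 9.1 kcal/mol in the median, gaps by 0.9 kcal/mol, each taken without its sign; in eight of ten pairs the gap moves by 1.5 kcal/mol at most; of the 297 pairs whose gap is called at B3LYP-D3(BJ)/def2-SVP, the order is kept at B3LYP-D3(BJ)/def2-TZVP by 243, turned round by none and too close to call for 54; this pair is among those counted.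

Turning to a further pair of the class, the gap at B3LYP-D3(BJ)/def2-SVP stands for the gap at B3LYP-D3(BJ)/def2-TZVP, give or take 1.5 kcal/mol in eight cases of ten; a barrier by itself moves by 9.1 kcal/mol in the median, at least twice as far as a gap (0.9 kcal/mol); these numbers are on the change of level alone, not on how true either level is.

With 1.3 kcal/mol, the move of this pair's gap lies within the 1.5 kcal/mol that eight of ten keep; and the order that is called at B3LYP-D3(BJ)/def2-SVP cannot be called at B3LYP-D3(BJ)/def2-TZVP.

How often such an estimate holds was counted on some computed cases of the class; for further cases it may hold less often.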